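`C[C@H:8]1[C:4](=[O:7])[CH2:6][CH:5]=[C:1]1c1ccc(Cl)cc1`

The reactant is a cyclic ketone with a five-membered ring. Its carbonyl carbon C4 is flanked by C8, which carries a methyl group, and by the methylene carbon C6. The ring double bond joins C5 to C1. C1 carries a chlorophenyl group and closes the ring by its bond to C8. The step as drawn is `C[C@H:8]1[C:4](=[O:7])[CH2:6][CH:5]=[C:1]1c1ccc(Cl)cc1>>C/[CH:8]=[C:1](\c1ccc(Cl)cc1)[CH:5]=[CH2:6].[C-:4]#[O+:7]`. The step drawn here, read from left to right, is a cheletropic loss of carbon monoxide from a cyclic ketone to a diene. Two bonds break, C8-C4 and C6-C4. C8-C1 and C5-C6 each rise to a double bond, C1-C5 drops to a single bond, and C4 leaves with O7 as carbon monoxide.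

The forecaster reasoned that two strong carbon-carbon bonds must give way before the forming diene and the tightening carbon-oxygen bond repay the cost. The chlorophenyl group on C1 should ease the barrier somewhat through conjugation with the emerging diene. The methyl group on C8 should give mild stabilization to the new alkene end. For the reaction energy, the forecaster reasoned that the bonds gained should fall somewhat short of the bonds lost. Conjugation of the diene with the aryl ring should pull that balance back toward neutral. The forecaster expected a reaction that ends uphill in electronic energy.

For the numbers that follow, unless something else is named, an energy here is an electronic energy at ωB97M-V/def2-TZVP on geometries from B3LYP-D3(BJ)/def2-SVP in the gas phase, and a barrier is counted from the reactant at its lowest located minimum. The calculation finds a 55.6 kcal/mol barrier in electronic energy above the reactant at its lowest located minimum at ωB97M-V/def2-TZVP//B3LYP-D3(BJ)/def2-SVP in the gas phase. The blind forecast of 44.0 kcal/mol for the barrier in electronic energy above the reactant at its lowest located minimum at ωB97M-V/def2-TZVP//B3LYP-D3(BJ)/def2-SVP in the gas phase came out 11.6 kcal/mol too low.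

That is one way of quoting the saddle point, and the kind of energy can be varied. Zero-point energy is the vibrational energy that a molecule keeps at absolute zero. With that term, the saddle point sits at a 53.0 kcal/mol barrier in electronic energy with zero-point energy above the reactant at its lowest located minimum at ωB97M-V/def2-TZVP//B3LYP-D3(BJ)/def2-SVP in the gas phase. As enthalpy, the climb comes out as a 53.4 kcal/mol barrier in enthalpy above the reactant at its lowest located minimum at ωB97M-V/def2-TZVP//B3LYP-D3(BJ)/def2-SVP in the gas phase. Free energy comes next, with a 52.5 kcal/mol barrier in free energy (harmonic, 1 atm) above the reactant at its lowest located minimum at ωB97M-V/def2-TZVP//B3LYP-D3(BJ)/def2-SVP in the gas phase. Treating the low modes after Grimme gives a 52.6 kcal/mol barrier in free energy (low modes after Grimme, 1 atm) above the reactant at its lowest located minimum at ωB97M-V/def2-TZVP//B3LYP-D3(BJ)/def2-SVP in the gas phase. For the other standard state, the two treatments have a 52.5 kcal/mol barrier in free energy (harmonic, 1 M) above the reactant at its lowest located minimum at ωB97M-V/def2-TZVP//B3LYP-D3(BJ)/def2-SVP in the gas phase and a 52.6 kcal/mol barrier in free energy (low modes after Grimme, 1 M) above the reactant at its lowest located minimum at ωB97M-V/def2-TZVP//B3LYP-D3(BJ)/def2-SVP in the gas phase.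

There remains the question of where the count starts. Taken from the path's own end, the climb is a 55.6 kcal/mol barrier in electronic energy above the minimum at the reactant end of the path at ωB97M-V/def2-TZVP//B3LYP-D3(BJ)/def2-SVP in the gas phase.

Now to where the step leads. The path carries a 25.2 kcal/mol reaction energy in electronic energy between the minima at the two ends of the path at ωB97M-V/def2-TZVP//B3LYP-D3(BJ)/def2-SVP in the gas phase. The two sides show a 25.1 kcal/mol reaction energy in electronic energy between the separate, relaxed molecules of the two sides at ωB97M-V/def2-TZVP//B3LYP-D3(BJ)/def2-SVP in the gas phase. The same path also yields a 29.6 kcal/mol reaction energy in electronic energy between the minima at the two ends of the path at B3LYP-D3(BJ)/def2-SVP in the gas phase. The blind forecast of 8.0 kcal/mol for the reaction energy in electronic energy between the separate, relaxed molecules of the two sides at ωB97M-V/def2-TZVP//B3LYP-D3(BJ)/def2-SVP in the gas phase came out 17.1 kcal/mol too low.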